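Question: follow the reaction `C/[CH:4]=[N+:1](/C)[O-:9].CO[C:7]#[CH:3]>>CO[C:7]1=[CH:3][O:9][N:1](C)[C@@H:4]1C` along its path, name the bonds that change, and state where the transition state lies and how high it stands.

Answer: the structures come first. In `C/[CH:4]=[N+:1](/C)[O-:9]`, C4 carries one methyl group and one hydrogen and is double-bonded to N1. N1 carries a second methyl group and the positive formal charge, and O9, bonded to N1, carries the negative formal charge. In `CO[C:7]#[CH:3]`, C7 carries the methoxy group, C3 carries the terminal hydrogen, and a triple bond joins the two. The drawn product `CO[C:7]1=[CH:3][O:9][N:1](C)[C@@H:4]1C` holds a ring of five atoms, running C7, C3, O9, N1, C4 and back to C7.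

Reading across the arrow, two bonds form: C4-C7 and O9-C3. C4-N1 drops to a single bond. C7-C3 is triple on the left and double on the right. The methoxy group stays on C7, C3 keeps its hydrogen, and C4 keeps its methyl group and its hydrogen. N1 keeps its methyl group and is drawn without a formal charge in the ring, as is O9.

As drawn, from left to right, this step is a 1,3-dipolar cycloaddition of a nitrone to an alkyne.

Energies from here on use one convention: the setting, unless another is named: electronic energy, B3LYP-D3(BJ)/def2-SVP, the gas phase, with a barrier measured from the complex of the two partners. The charges are IAO charges and the bond orders are of Wiberg's kind, in the IAO basis. Along the path the bonds change in one stage.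

What distances separate C4 from C7 and O9 from C3 on the climb? The point at 24% of the stretch of the path in which the bonds change has an electronic energy at B3LYP-D3(BJ)/def2-SVP in the gas phase of 15.9 kcal/mol above the complex of the two partners, with 2.30 Å for C4-C7 (bond order 0.19), 2.33 Å for O9-C3 (0.18).

Where does the transition state lie? The transition state lies at 35% of the stretch of the path in which the bonds change. The two forming bonds have made 30% of their change in bond order at the transition state, on average: by that measure (under 40% early, over 60% late) it is early; where it lies on the way, in per cent of the stretch, is another measure.

How high does the transition state stand? The calculation finds a barrier that comes to 17.3 kcal/mol in electronic energy above the complex of the two partners at B3LYP-D3(BJ)/def2-SVP in the gas phase. Next to it stands a barrier that comes to 20.5 kcal/mol in electronic energy above the complex of the two partners at ωB97M-V/def2-TZVP//B3LYP-D3(BJ)/def2-SVP in the gas phase.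

What lengths do C4-C7 and O9-C3 reach toward the close of the stretch? The point at 98% of the stretch of the path in which the bonds change has an electronic energy at B3LYP-D3(BJ)/def2-SVP in the gas phase of 32.2 kcal/mol below the complex of the two partners, with 1.54 Å for C4-C7 (bond order 0.94), 1.51 Å for O9-C3 (0.94).

The point at 98% of that stretch is not the path's end: its energy stands 12.5 kcal/mol above the minimum at the product end of the path. The step as a whole has a reaction energy that comes to -44.7 kcal/mol in electronic energy between the minima at the two ends of the path at B3LYP-D3(BJ)/def2-SVP in the gas phase.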